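`N#Cc1cccc(C[CH2:7][C:3](=O)[CH:4]=[N+:8]=[N-:2])c1>>N#Cc1cccc(C[CH2:7][CH:4]=[C:3]=O)c1.[N:8]#[N:2]`

`O=[C:3]([CH:4]=[N+:8]=[N-:2])[CH2:7]CC1CCC1>>[N:2]#[N:8].O=[C:3]=[CH:4][CH2:7]CC1CCC1`

Each of the two reactions drawn here, read from left to right, is a Wolff rearrangement.

Both reactions start from the same reacting unit: a diazo ketone, in which the carbonyl carbon C3 carries the oxygen atom, the methylene carbon C7 and the diazo carbon C4, and C4 carries one hydrogen atom and the nitrogen pair, with N8 bound to C4 and N2 at the end. The same bonds change in both. C4-N8 breaks, and the nitrogen pair leaves as dinitrogen, in which N8-N2 is a triple bond. C7-C3 breaks and C7-C4 forms, so C7 migrates from C3 to the neighbouring C4. C3-C4 rises to a double bond, and C3 keeps its oxygen atom, so C3 ends up doubly bonded to both C4 and oxygen. The organic product of each reaction is therefore a ketene, with C4 bearing the hydrogen atom and the chain that starts at C7; dinitrogen is the second product. C7 is joined to one further methylene carbon, which has no label and takes part in none of the bond changes. That carbon carries the one group that differs. The 3-cyanophenyl member has there a benzene ring with a cyano group meta to the chain. The cyclobutyl member has there a saturated ring of four carbon atoms. This group sits on no atom that gains or loses a bond but on a neighbour of such an atom: one methylene carbon separates it from C7, and it stands unchanged in the product.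

A gap is called only where it is larger than 1.0 kcal/mol; each structure is the one optimised at B3LYP-D3(BJ)/def2-SVP, whatever the level of its energy; a barrier means, for both members, the height above the reactant at its lowest located minimum; the barriers are given in electronic energy, in the gas phase. At B3LYP-D3(BJ)/def2-SVP, the 3-cyanophenyl member has a barrier of 44.2 kcal/mol and the cyclobutyl member one of 43.6 kcal/mol; the gap, 0.6 kcal/mol, is too close to call. The 3-cyanophenyl member comes to a barrier of 38.8 kcal/mol at B3LYP-D3(BJ)/def2-TZVP, the cyclobutyl member to one of 37.7 kcal/mol; the gap is 1.1 kcal/mol, and the lower barrier is the cyclobutyl member's. Between B3LYP-D3(BJ)/def2-SVP and B3LYP-D3(BJ)/def2-TZVP the two barriers move by -5.4 kcal/mol (the 3-cyanophenyl member) and -5.9 kcal/mol (the cyclobutyl member); the gap, the cyclobutyl member's barrier less the 3-cyanophenyl member's, goes from -0.6 kcal/mol to -1.1 kcal/mol: a move of 0.5 kcal/mol. For the 135 pairs counted in this class, which 108 reactions make up, barriers move by 5.9 kcal/mol in the median, gaps by 0.6 kcal/mol, each taken without its sign; in eight of ten pairs the gap moves by 1.1 kcal/mol at most; of the 64 pairs whose gap is called at B3LYP-D3(BJ)/def2-SVP, the order at B3LYP-D3(BJ)/def2-TZVP is the same in 52, the reverse in none and too close to call in 12; this pair is among those counted. As for a further pair of this class, the gap at B3LYP-D3(BJ)/def2-SVP stands for the gap at B3LYP-D3(BJ)/def2-TZVP, give or take 1.1 kcal/mol in eight cases of ten; a single barrier is another matter: its median move, 5.9 kcal/mol, is at least twice the gap's, 0.6 kcal/mol; these numbers are on the change of level alone, not on how true either level is. For this pair the gap's move is 0.5 kcal/mol: within the 1.1 kcal/mol that covers eight cases of ten; and an order that cannot be called at B3LYP-D3(BJ)/def2-SVP is called at B3LYP-D3(BJ)/def2-TZVP: the lower barrier is the cyclobutyl member's.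

How often such an estimate holds was counted on some computed cases of the class; for further cases it may hold less often.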